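The drawn ring of `[O:1]=[C:6]1[CH:9]=[C:7](c2ccccc2-c2ccccc2)[O:5][C:3]1=[O:8]` has five atoms, one of them oxygen. C3 and C6 are neighbouring carbonyl carbons, carrying O8 and O1. O5 links C3 to C7, and C7 carries the biphenyl group and stands double-bonded to C9, which bears one hydrogen. C9 in turn is joined to C6.

The step as drawn is `c1ccc(-c2ccccc2[C:7]2=[CH:9][C:6](=[O:1])[C:3](=[O:8])[O:5]2)cc1>>c1ccc(-c2ccccc2[C:7]([CH:9]=[C:6]=[O:1])=[O:5])cc1.[C-:3]#[O+:8]`. As drawn, from left to right, this step is a loss of carbon monoxide from a furan-2,3-dione to an alpha-oxoketene.

What must change? Two bonds break, O5-C3 and C3-C6, and C3 leaves with O8. In the remaining chain, O5-C7 rises to a double bond, C9-C7 drops to a single bond, and C6-C9 rises to a double bond, while in the departing carbon monoxide C3-O8 rises to a triple bond. C7 ends as a ketone carbon that still bears the biphenyl group, and C9 and C6 become part of the ketene.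

What can the structures alone say about the height of the barrier? The forecaster reasoned that the loss of C3 would relieve the repulsion between the two neighbouring carbonyl groups. It also reasoned that both bonds to C3 were strong and would have to stretch in one transition state. It judged that this cost would outweigh the relief.

And the energy of the whole step? The forecaster reasoned that the step would give up two bonds and gain only a ketene, which should repay less than the bonds lost, but it was mistaken in this tally, since the step also gains the ketone C=O and the third bond of carbon monoxide. It concluded that the products should lie somewhat above the reactant in electronic energy.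

How high is the barrier, then? Energies are given in electronic energy at ωB97M-V/def2-TZVP//B3LYP-D3(BJ)/def2-SVP in the gas phase, unless something else is named, and a barrier is counted from the reactant at its lowest located minimum. The calculation arrives at a 28.1 kcal/mol barrier in electronic energy above the reactant at its lowest located minimum at ωB97M-V/def2-TZVP//B3LYP-D3(BJ)/def2-SVP in the gas phase. The blind forecast of 33.0 kcal/mol for the barrier in electronic energy above the reactant at its lowest located minimum at ωB97M-V/def2-TZVP//B3LYP-D3(BJ)/def2-SVP in the gas phase was 4.9 kcal/mol too high.

Does that figure stay put from one kind of energy to the next? With zero-point energy included, the step shows a 25.3 kcal/mol barrier in electronic energy with zero-point energy above the reactant at its lowest located minimum at ωB97M-V/def2-TZVP//B3LYP-D3(BJ)/def2-SVP in the gas phase. Enthalpy comes next, with a 26.0 kcal/mol barrier in enthalpy above the reactant at its lowest located minimum at ωB97M-V/def2-TZVP//B3LYP-D3(BJ)/def2-SVP in the gas phase. The harmonic treatment then yields a 24.4 kcal/mol barrier in free energy (harmonic, 1 atm) above the reactant at its lowest located minimum at ωB97M-V/def2-TZVP//B3LYP-D3(BJ)/def2-SVP in the gas phase. Treating the low modes after Grimme yields a 24.6 kcal/mol barrier in free energy (low modes after Grimme, 1 atm) above the reactant at its lowest located minimum at ωB97M-V/def2-TZVP//B3LYP-D3(BJ)/def2-SVP in the gas phase.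

The standard state of a free energy for dissolved species is the fixed reference concentration at which every species is counted. Taken that way, the harmonic route has a 24.4 kcal/mol barrier in free energy (harmonic, 1 M) above the reactant at its lowest located minimum at ωB97M-V/def2-TZVP//B3LYP-D3(BJ)/def2-SVP in the gas phase. The route after Grimme has a 24.6 kcal/mol barrier in free energy (low modes after Grimme, 1 M) above the reactant at its lowest located minimum at ωB97M-V/def2-TZVP//B3LYP-D3(BJ)/def2-SVP in the gas phase.

What do other levels make of the same geometries? With the saddle point and the minima on both sides kept as optimised at B3LYP-D3(BJ)/def2-SVP, the barrier in electronic energy above the reactant at its lowest located minimum in the gas phase comes to 28.6 kcal/mol at B3LYP-D3(BJ)/def2-SVP, 27.3 kcal/mol at B3LYP-D3(BJ)/6-31G(d), 25.2 kcal/mol at B3LYP-D3(BJ)/def2-TZVP, 28.5 kcal/mol at M06-2X/6-311+G(d,p) and 28.1 kcal/mol at ωB97M-V/def2-TZVP. Set against the geometry's own level, going from B3LYP-D3(BJ)/def2-SVP to B3LYP-D3(BJ)/6-31G(d)//B3LYP-D3(BJ)/def2-SVP, in electronic energy in the gas phase, lowers the barrier, counted from the reactant at its lowest located minimum, by 1.2 kcal/mol. Next, going from B3LYP-D3(BJ)/def2-SVP to B3LYP-D3(BJ)/def2-TZVP//B3LYP-D3(BJ)/def2-SVP, in electronic energy in the gas phase, lowers the barrier, counted from the reactant at its lowest located minimum, by 3.4 kcal/mol. Lastly, going from B3LYP-D3(BJ)/def2-SVP to M06-2X/6-311+G(d,p)//B3LYP-D3(BJ)/def2-SVP, in electronic energy in the gas phase, moves the barrier, counted from the reactant at its lowest located minimum, by 0.1 kcal/mol, which counts as about the same.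

Where does the step lead? The path shows a reaction energy of 18.5 kcal/mol in electronic energy between the minima at the two ends of the path at B3LYP-D3(BJ)/def2-SVP in the gas phase. The same path has a reaction energy of 11.6 kcal/mol in electronic energy between the minima at the two ends of the path at ωB97M-V/def2-TZVP//B3LYP-D3(BJ)/def2-SVP in the gas phase. The step shows a reaction energy of 14.1 kcal/mol in electronic energy between the separate, relaxed molecules of the two sides at ωB97M-V/def2-TZVP//B3LYP-D3(BJ)/def2-SVP in the gas phase. The blind forecast of 8.0 kcal/mol for the reaction energy in electronic energy between the separate, relaxed molecules of the two sides at ωB97M-V/def2-TZVP//B3LYP-D3(BJ)/def2-SVP in the gas phase was 6.1 kcal/mol too low.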